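`CC(C)(c1ccc(F)cc1)[C:2]#[CH:3].C[S:6][OH:8]`

On the alkyne, C3 is the terminal carbon and carries one hydrogen, while C2 is bonded to a quaternary carbon bearing two methyl groups and a benzene ring with fluorine at the para position. On the other molecule, S6 bears a methyl group and O8, and O8 bears H8. The whole change, as drawn, is `CC(C)(c1ccc(F)cc1)[C:2]#[CH:3].C[S:6][OH:8]>>CC(C)(c1ccc(F)cc1)[C:2](=[CH2:3])[S@@:6](C)=[O:8]`.

As drawn, from left to right, this step is a syn addition of a sulfenic acid to an alkyne over five centres, giving the vinyl sulfoxide.

Which bonds have to change? C3-H8 forms, C2-S6 forms and O8-H8 breaks. C3 ends up as a methylene end, and C2 holds both the sulfur and the quaternary carbon.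

How high is the saddle point of this change, and does the answer depend on the kind of energy quoted? What follows is electronic energy at ωB97M-V/def2-TZVP on geometries from B3LYP-D3(BJ)/def2-SVP in the gas phase, with each barrier counted from the separated molecules, wherever nothing else is named. Reaching the saddle point takes a 10.0 kcal/mol barrier in electronic energy above the separated molecules at ωB97M-V/def2-TZVP//B3LYP-D3(BJ)/def2-SVP in the gas phase.

What does vibration contribute at its lowest level? Zero-point energy is the vibrational energy that a molecule retains even in its lowest vibrational state. With this term included, the step has a 9.0 kcal/mol barrier in electronic energy with zero-point energy above the separated molecules at ωB97M-V/def2-TZVP//B3LYP-D3(BJ)/def2-SVP in the gas phase. For the cheaper level, at B3LYP-D3(BJ)/def2-SVP in the gas phase, electronic energy with zero-point energy in place of electronic energy moves the barrier, counted from the separated molecules, by 1.0 kcal/mol: the two values count as about the same.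

Where does enthalpy place the same saddle point? Next comes an 8.1 kcal/mol barrier in enthalpy above the separated molecules at ωB97M-V/def2-TZVP//B3LYP-D3(BJ)/def2-SVP in the gas phase.

What happens once the quoted barrier is a free energy? The harmonic treatment gives a 22.3 kcal/mol barrier in free energy (harmonic, 1 atm) above the separated molecules at ωB97M-V/def2-TZVP//B3LYP-D3(BJ)/def2-SVP in the gas phase. The calculation also supplies the matching shift: at B3LYP-D3(BJ)/def2-SVP in the gas phase, free energy (harmonic, 1 atm) in place of electronic energy raises the barrier, counted from the separated molecules, by 12.3 kcal/mol.

Does the handling of the low modes matter? Treating them after Grimme gives a 22.8 kcal/mol barrier in free energy (low modes after Grimme, 1 atm) above the separated molecules at ωB97M-V/def2-TZVP//B3LYP-D3(BJ)/def2-SVP in the gas phase.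

And the standard state? The harmonic modes, taken at the other standard state, give a 20.4 kcal/mol barrier in free energy (harmonic, 1 M) above the separated molecules at ωB97M-V/def2-TZVP//B3LYP-D3(BJ)/def2-SVP in the gas phase. The Grimme treatment at that standard state gives a 20.9 kcal/mol barrier in free energy (low modes after Grimme, 1 M) above the separated molecules at ωB97M-V/def2-TZVP//B3LYP-D3(BJ)/def2-SVP in the gas phase.

Where does the step lead? The path shows a -16.0 kcal/mol reaction energy in electronic energy between the minima at the two ends of the path at B3LYP-D3(BJ)/def2-SVP in the gas phase. The vinyl sulfoxide lies at a -22.2 kcal/mol reaction energy in electronic energy between the minima at the two ends of the path at ωB97M-V/def2-TZVP//B3LYP-D3(BJ)/def2-SVP in the gas phase.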